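Start with the groups on the reacting atoms in `CC(=O)[N-:9][N+:6](C)=[CH2:2].C/[CH:7]=[CH:3]/[N+](=O)[O-]>>CC(=O)[N:9]1[N:6](C)[CH2:2][C@@H:3]([N+](=O)[O-])[C@@H:7]1C`. The step drawn here, read from left to right, is a 1,3-dipolar cycloaddition of an azomethine imine to an alkene.

What does each molecule bring? In `[CH2:2]=[N+:6](C)[N-:9]C(C)=O` you see a row of three atoms: C2, N6 and N9. C2 is a methylene end, with two hydrogens and nothing else, joined by a double bond to N6. N6 carries the formal positive charge and a methyl group. N9, bonded to N6, carries the formal negative charge and an acetyl group, attached through its carbonyl carbon.

And the other partner? In `C/[CH:7]=[CH:3]/[N+](=O)[O-]` you see a carbon-carbon double bond, drawn trans, between C3 and C7. C3 carries one hydrogen and the nitro group. C7 carries one hydrogen and a methyl group.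

Which bonds change? Two bonds form. C2-C3 is a new bond that joins the methylene end to the carbon with the nitro group. N9-C7 is a new bond that joins the nitrogen with the acetyl group to the carbon with the methyl group. C2-N6 drops to a single bond, and C3-C7 drops to a single bond.

What is new in the product, `CC(=O)[N:9]1[C@@H:7](C)[C@H:3]([N+](=O)[O-])[CH2:2][N:6]1C`? You now have a five-membered ring that holds both nitrogens along with C2, C3 and C7. Both nitrogens are now formally neutral, with the methyl group on N6 and the acetyl group on N9. C3 and C7 are stereocentres, with the nitro group on C3 and the methyl group on C7.

The geometries come from B3LYP-D3(BJ)/def2-SVP; the barriers, electronic energies in the gas phase, count from the complex of the two partners. From the separated molecules this step's barrier at B3LYP-D3(BJ)/def2-SVP reads -1.1 kcal/mol: the minus sign means that the saddle point lies below them; they first bind to a complex 7.0 kcal/mol below them, and from that complex the barriers here are counted. One caution: in a basis of this size each partner borrows the other's basis functions once the two are close, which lowers the complex and the transition state by a few kcal/mol against the separated molecules (basis-set superposition). 5.9 kcal/mol at B3LYP-D3(BJ)/def2-SVP, 8.9 kcal/mol at ωB97M-V/def2-TZVP: this step's barrier moves by +3.0 kcal/mol between the two. The 133 steps of its class computed alike show +3.7 kcal/mol in the median for that change, eight of ten between +2.5 kcal/mol and +4.4 kcal/mol: this step lies inside that span. What to allow for on a next step of this class computed alike: 1.2 kcal/mol around the barrier at B3LYP-D3(BJ)/def2-SVP with the class's median added, as in eight of ten or more of these steps. For this step the sum is 9.6 kcal/mol and the barrier at ωB97M-V/def2-TZVP 8.9 kcal/mol: 0.7 kcal/mol apart, within the allowance; with nothing added the two barriers lie 3.0 kcal/mol apart; this step is one of the 133 steps counted.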